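Notes to self on the rearrangement `C/[CH:2]=[CH:3]/[CH2:4][CH2:5]/[CH:9]=[CH:8]/CO>>C[C@@H:2]([CH:3]=[CH2:4])[C@@H:8](CO)[CH:9]=[CH2:5]`.

Start with what sits where in `C/[CH:2]=[CH:3]/[CH2:4][CH2:5]/[CH:9]=[CH:8]/CO`. C2 carries a methyl group and is double-bonded to C3. C8 carries the hydroxymethyl group and is double-bonded to C9. Between the two alkenes runs the saturated link of C4 and C5, both methylene carbons. Both double bonds are drawn trans. In `C[C@@H:2]([CH:3]=[CH2:4])[C@@H:8](CO)[CH:9]=[CH2:5]` the methyl-bearing C2 and the hydroxymethyl-bearing C8 are joined to each other and have become stereocentres, while C4 and C5 are now terminal methylene ends of two vinyl groups.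

So the bookkeeping is this. C2-C8 forms. C4-C5 breaks. C3-C4 rises to a double bond, and so does C5-C9. C2-C3 drops to a single bond, and so does C9-C8. At the saddle point the reacting atoms make a ring of six atoms, in the chair shape. The oxygen takes part in none of these changes.

The saddle point and the minima on both sides were optimised at B3LYP-D3(BJ)/def2-SVP in the gas phase; every other level here is a single point on those structures. Questions to keep open: how high is the barrier at the geometry's own level, what does each of the other levels give for it, and how does the reaction energy come out at each?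

Convention before any number: unless something else is named, an energy here is an electronic energy at B3LYP-D3(BJ)/def2-SVP in the gas phase, and a barrier is counted from the reactant at its lowest located minimum.

For the barriers, the barrier in electronic energy above the reactant at its lowest located minimum in the gas phase, always with the saddle point and the minima on both sides as optimised at B3LYP-D3(BJ)/def2-SVP, comes to 34.8 kcal/mol at B3LYP-D3(BJ)/def2-SVP, 38.7 kcal/mol at B3LYP/6-31G(d), 38.1 kcal/mol at M06-2X/6-31G(d), 37.1 kcal/mol at PBE0-D3(BJ)/def2-SVP, 39.9 kcal/mol at ωB97M-V/def2-TZVP and 40.7 kcal/mol at ωB97X-D/def2-TZVP.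

Reaction energies next, in the same order of levels. The geometry's own level yields a 3.4 kcal/mol reaction energy in electronic energy between the separate, relaxed molecules of the two sides at B3LYP-D3(BJ)/def2-SVP in the gas phase. Next in line is a 6.0 kcal/mol reaction energy in electronic energy between the separate, relaxed molecules of the two sides at B3LYP/6-31G(d)//B3LYP-D3(BJ)/def2-SVP in the gas phase. Then comes a 2.1 kcal/mol reaction energy in electronic energy between the separate, relaxed molecules of the two sides at M06-2X/6-31G(d)//B3LYP-D3(BJ)/def2-SVP in the gas phase. After that stands a 3.8 kcal/mol reaction energy in electronic energy between the separate, relaxed molecules of the two sides at PBE0-D3(BJ)/def2-SVP//B3LYP-D3(BJ)/def2-SVP in the gas phase. The two triple-zeta single points remain, one with a 1.6 kcal/mol reaction energy in electronic energy between the separate, relaxed molecules of the two sides at ωB97M-V/def2-TZVP//B3LYP-D3(BJ)/def2-SVP in the gas phase. The other has a 2.5 kcal/mol reaction energy in electronic energy between the separate, relaxed molecules of the two sides at ωB97X-D/def2-TZVP//B3LYP-D3(BJ)/def2-SVP in the gas phase.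

Now the shifts of the barrier against the geometry's own level, one at a time. Going from B3LYP-D3(BJ)/def2-SVP to B3LYP/6-31G(d)//B3LYP-D3(BJ)/def2-SVP, in electronic energy in the gas phase, raises the barrier, counted from the reactant at its lowest located minimum, by 3.9 kcal/mol. Going from B3LYP-D3(BJ)/def2-SVP to M06-2X/6-31G(d)//B3LYP-D3(BJ)/def2-SVP, in electronic energy in the gas phase, raises the barrier, counted from the reactant at its lowest located minimum, by 3.2 kcal/mol. Going from B3LYP-D3(BJ)/def2-SVP to PBE0-D3(BJ)/def2-SVP//B3LYP-D3(BJ)/def2-SVP, in electronic energy in the gas phase, raises the barrier, counted from the reactant at its lowest located minimum, by 2.2 kcal/mol. Going from B3LYP-D3(BJ)/def2-SVP to ωB97M-V/def2-TZVP//B3LYP-D3(BJ)/def2-SVP, in electronic energy in the gas phase, raises the barrier, counted from the reactant at its lowest located minimum, by 5.1 kcal/mol. Going from B3LYP-D3(BJ)/def2-SVP to ωB97X-D/def2-TZVP//B3LYP-D3(BJ)/def2-SVP, in electronic energy in the gas phase, raises the barrier, counted from the reactant at its lowest located minimum, by 5.8 kcal/mol.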